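The two reactants are `CC[C:3]#[N+:6][CH2-:7]` and `CCS[CH:9]=[CH2:4]`. In the first, C3 bears an ethyl group and is drawn with a triple bond to N6, which carries a formal positive charge; N6 is in turn bonded to the methylene carbon C7, which carries the formal negative charge. In the second, C9 and C4 are joined by a double bond: C9 bears the ethylthio group and one hydrogen, whereas C4 is an unsubstituted methylene end. The product `CCS[C@@H:9]1[CH2:7][N:6]=[C:3](CC)[CH2:4]1` is a five-membered ring made of C3, N6, C7, C9 and C4. Reading the two sides against each other, C3-C4 forms and C7-C9 forms, so the ethyl-bearing carbon is joined to the methylene end of the alkene and the sulfur-bearing carbon to C7. Within the alkene, C4-C9 drops to a single bond. In the ring, C3 and N6 are drawn with a double bond, both formal charges are gone, and C9 has become a stereocentre that still holds the ethylthio group.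

The saddle point of this step and the minima on both sides of it were optimised at B3LYP-D3(BJ)/def2-SVP in the gas phase; every other level enters as a single point on those structures. Two questions are then open. By how much does the barrier differ when the energies of the same structures are taken at another level? And how high is it at each of them? As a convention for what comes next, energies are given in electronic energy at B3LYP-D3(BJ)/def2-SVP in the gas phase, unless something else is named, and a barrier is counted from the separated molecules.

The shifts are taken before the barriers themselves, level by level. Set against B3LYP-D3(BJ)/def2-SVP, M06-2X/6-31G(d)//B3LYP-D3(BJ)/def2-SVP moves the barrier, counted from the separated molecules, by 0.2 kcal/mol, which counts as about the same, both in electronic energy in the gas phase. Set against B3LYP-D3(BJ)/def2-SVP, ωB97X-D/def2-SVP//B3LYP-D3(BJ)/def2-SVP raises the barrier, counted from the separated molecules, by 2.3 kcal/mol, both in electronic energy in the gas phase. Set against B3LYP-D3(BJ)/def2-SVP, ωB97M-V/def2-TZVP//B3LYP-D3(BJ)/def2-SVP raises the barrier, counted from the separated molecules, by 2.4 kcal/mol, both in electronic energy in the gas phase.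

Next come the heights from which these shifts derive. At the level of the geometry itself, the calculation finds a 1.9 kcal/mol barrier in electronic energy above the separated molecules at B3LYP-D3(BJ)/def2-SVP in the gas phase. The single points on the same structures yield a 1.7 kcal/mol barrier in electronic energy above the separated molecules at M06-2X/6-31G(d)//B3LYP-D3(BJ)/def2-SVP in the gas phase. Then there is a 4.2 kcal/mol barrier in electronic energy above the separated molecules at ωB97X-D/def2-SVP//B3LYP-D3(BJ)/def2-SVP in the gas phase. The remaining value is a 4.3 kcal/mol barrier in electronic energy above the separated molecules at ωB97M-V/def2-TZVP//B3LYP-D3(BJ)/def2-SVP in the gas phase.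

What does closing the ring release, counted between reactants and product? For the level of the geometry the computed result is a reaction energy of -71.4 kcal/mol in electronic energy between the separate, relaxed molecules of the two sides at B3LYP-D3(BJ)/def2-SVP in the gas phase. The other three levels are given in the order used above, beginning with a reaction energy of -81.4 kcal/mol in electronic energy between the separate, relaxed molecules of the two sides at M06-2X/6-31G(d)//B3LYP-D3(BJ)/def2-SVP in the gas phase. After it stands a reaction energy of -80.6 kcal/mol in electronic energy between the separate, relaxed molecules of the two sides at ωB97X-D/def2-SVP//B3LYP-D3(BJ)/def2-SVP in the gas phase. The series closes with a reaction energy of -77.1 kcal/mol in electronic energy between the separate, relaxed molecules of the two sides at ωB97M-V/def2-TZVP//B3LYP-D3(BJ)/def2-SVP in the gas phase.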